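Student: When formaldehyde meets this vinyl triazene, what happens along the path, and where does the top of the hill lie?

Tutor: Let us begin with what the drawings show. One partner is `N/[N:2]=[N:8]/[CH:3]=[CH2:4]`. N2 carries an amino group on one side and is doubly bonded to N8 on the other. N8 is joined to C3, and C3 is doubly bonded to the methylene end C4. The second partner is `O=[CH2:1]`: C1 is the carbonyl carbon, and H1 is one of the hydrogens on it. In the product `N[N:2](/[N:8]=[CH:3]\[CH3:4])[CH:1]=O`, N2 bears the formyl group and C4 has become a methyl carbon. So N2-C1 forms, C4-H1 forms, and C1-H1 breaks. Along the chain, N2-N8 drops to a single bond, C3-N8 rises to a double bond, and C4-C3 drops to a single bond. The reacting atoms H1, C1, N2, N8, C3 and C4 form a ring of six at the transition state.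

What would one expect from that alone? A forecaster who saw only the structures reasoned that the attack of N2 on the carbonyl carbon should be encouraged by the amino neighbour and should need no help from the hydrogen. It reasoned that a partly made nitrogen-carbon link would put positive character on N2, and that this would be relayed along the chain to make C4 ready to accept the hydrogen. The forecaster thought that the oxygen, gaining negative character, would make C1 a better donor of H1. It therefore expected N2-C1 to change before C1-H1, with the path running in two stages through one transition state. The forecaster judged that moving a hydrogen from a formyl carbon to a plain carbon end should be costly, and that the amino push and the six-membered arrangement should soften the cost. It expected a central transition state, with H1 shared between C1 and C4.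

Now the calculation, with two conventions fixed beforehand. On energies: unless something else is named, an energy here is an electronic energy at B3LYP-D3(BJ)/def2-SVP in the gas phase, and a barrier is counted from the complex of the two partners. On bonds: by bond order is meant the Wiberg bond order in the IAO basis.

Look at the saddle point itself and ask where H1 stands between its two carbons and how close N2 has come to C1: at 20% of the stretch of the path in which the bonds change the electronic energy at B3LYP-D3(BJ)/def2-SVP in the gas phase is 29.9 kcal/mol above the complex of the two partners, with C4-H1 at 1.37 Å (bond order 0.45), N2-C1 at 2.06 Å (0.36), C1-H1 at 1.35 Å (0.46). The climb comes out as a 29.9 kcal/mol barrier in electronic energy above the complex of the two partners at B3LYP-D3(BJ)/def2-SVP in the gas phase. A single-point energy on the same geometry gives a 38.1 kcal/mol barrier in electronic energy above the complex of the two partners at ωB97M-V/def2-TZVP//B3LYP-D3(BJ)/def2-SVP in the gas phase. As to the height, the blind forecast of 27.0 kcal/mol for the barrier in electronic energy above the complex of the two partners at B3LYP-D3(BJ)/def2-SVP in the gas phase came out 2.9 kcal/mol too low. On the character of the saddle point: the blind forecast that the transition state would be central holds: judged by how far the bond changes have come, the transition state is central.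

The next point to look at lies on the product side of the saddle point. There the things to read are the old bond to H1 and the nitrogen-carbon distance: at 50% of the stretch of the path in which the bonds change the electronic energy at B3LYP-D3(BJ)/def2-SVP in the gas phase is 5.5 kcal/mol below the complex of the two partners, with C4-H1 at 1.10 Å (bond order 0.93), N2-C1 at 1.57 Å (0.85), C1-H1 at 2.21 Å (0.02).

The blind forecast that the path would run in two stages holds: the path runs in two stages through a single transition state, with no minimum between them. Concerning the sequence of the two bonds, the forecast that N2-C1 would change before C1-H1 along the path has the numbers leaning against it: they put C1-H1 ahead, though not by enough on every measure for a firm call.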